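The forecaster saw `COc1cccc[n:5]1.C/C=C/[CH2:6][Cl:7]>>C/C=C/[CH2:6][n+:5]1ccccc1OC.[Cl-:7]` and thought first of the ring nitrogen N5 reaching for C6 and pushing the chloride out in one single move. As drawn, from left to right, this step is a Menshutkin-type alkylation of an azine at nitrogen by an alkyl halide. Partner A is `COc1cccc[n:5]1`, which bears N5, and partner B is `C/C=C/[CH2:6][Cl:7]`, which bears C6 and Cl7.

Start with what the drawing alone tells a chemist. The ring of partner A has six atoms, and the methoxy group stands on the ring carbon right next to N5. In partner B, C6 is a methylene carbon that carries Cl7 and is joined directly to the carbon-carbon double bond. The left side shows two neutral molecules. The right side shows a cation with its positive charge on N5, plus a free chloride. Two bonds are in play: N5-C6 forms and C6-Cl7 breaks.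

The forecaster judged partner A to be the weak side of the pair. It reasoned that the methoxy group would stand in the way of the incoming carbon. That obstruction should also weaken the new bond to N5. Partner B was thought to be the favourable side. The forecaster expected the double bond beside C6 to support the positive charge developing there. A primary carbon should also offer little resistance to attack. The forecaster weighed the helpful carbon against the obstructed nitrogen and drew its barrier figure from that balance. It expected the carbon-chlorine bond to be clearly stretched at the transition state. The nitrogen-carbon bond should stay somewhat long because of the obstructed nitrogen. The forecaster reasoned that charged products would lie above neutral reactants even in a polar medium. It concluded that the transition state would be late, with a stretched carbon-chlorine bond and a fairly well-developed nitrogen-carbon bond.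

Now to the calculation, and to the overall shape of the reaction path. Here the path runs in one stage.

Begin with the bond that has to go. Partner B starts out with C6-Cl7 at 1.87 Å at the reactant end of the path, and the saddle point has C6-Cl7 at 2.49 Å at the transition state. The forecast of 2.40 Å for C6-Cl7 came out 0.09 Å too short, which counts as a hit.

The new bond is the next measurement to look at. The saddle point holds N5-C6 at 2.34 Å. The forecast of 2.10 Å for N5-C6 came out 0.24 Å too short. In the finished cation the calculation gives N5-C6 at 1.49 Å at the product end of the path. The three reacting atoms make an angle N5-C6-Cl7 of 161° at the transition state.

Distances are one ruler, and bond orders are another. For the figures that come next, bond orders are Wiberg bond orders in the IAO basis and charges are IAO charges, at B3LYP-D3(BJ)/ma-def2-SVP (with p functions on hydrogen). The saddle point carries a bond order of 0.21 for N5-C6 at the transition state and a bond order of 0.34 for C6-Cl7. Measured against the whole journey of each bond, N5-C6 stands at 22% of its change in bond order, while C6-Cl7 stands at 62% of its change in bond order. The two forming and breaking bonds have made 42% of their change in bond order on average, and the calculation adds a synchronicity of 0.52 at the transition state. The blind forecast that the transition state would be late does not hold: this is a central transition state. At the transition state, C6-Cl7 is further along than N5-C6, and along the path C6-Cl7 changes before N5-C6.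

The charges on the two heteroatoms are worth a glance too. The chlorine goes from Cl7 with a charge of -0.21 e at the reactant end of the path to Cl7 with a charge of -0.72 e at the transition state. The ring nitrogen shows N5 with a charge of -0.35 e at the reactant end of the path and then N5 with a charge of -0.26 e at the transition state.

That leaves the question every chemist asks of a new step: how high is the climb? A word on the bookkeeping comes first: barriers are counted from the separated molecules; unless something else is named they are given in electronic energy with zero-point energy, in a conductor-like polarizable continuum model of acetonitrile, at ωB97M-V/def2-TZVP//B3LYP-D3(BJ)/ma-def2-SVP (with p functions on hydrogen); the geometries were optimised in that medium too.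

The cost of bending each molecule into shape is a good place to start. The electronic distortion energy of partner A at B3LYP-D3(BJ)/ma-def2-SVP (with p functions on hydrogen) in a conductor-like polarizable continuum model of acetonitrile, 1.3 kcal/mol, is smaller than that of partner B, 13.9 kcal/mol. Against that bill stands an electronic interaction energy of -6.5 kcal/mol between the two distorted partners at the transition state at B3LYP-D3(BJ)/ma-def2-SVP (with p functions on hydrogen) in a conductor-like polarizable continuum model of acetonitrile.

The orbitals of the separate molecules can be read next. One pairing has the HOMO of partner A at -6.8 eV at B3LYP-D3(BJ)/ma-def2-SVP (with p functions on hydrogen) and the LUMO of partner B at -0.8 eV at B3LYP-D3(BJ)/ma-def2-SVP (with p functions on hydrogen). The opposite pairing has the HOMO of partner B at -7.2 eV at B3LYP-D3(BJ)/ma-def2-SVP (with p functions on hydrogen) and the LUMO of partner A at -1.1 eV at B3LYP-D3(BJ)/ma-def2-SVP (with p functions on hydrogen). Set side by side, the gap from the HOMO of partner A to the LUMO of partner B at B3LYP-D3(BJ)/ma-def2-SVP (with p functions on hydrogen), 6.0 eV, and the gap from the HOMO of partner B to the LUMO of partner A at B3LYP-D3(BJ)/ma-def2-SVP (with p functions on hydrogen), 6.0 eV, are about the same.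

Now the height of the climb itself. The plain electronic figure is a barrier of 8.6 kcal/mol in electronic energy above the separated molecules at B3LYP-D3(BJ)/ma-def2-SVP (with p functions on hydrogen) in a conductor-like polarizable continuum model of acetonitrile. The figure to carry away from this step is a barrier of 18.7 kcal/mol in electronic energy with zero-point energy above the separated molecules at ωB97M-V/def2-TZVP//B3LYP-D3(BJ)/ma-def2-SVP (with p functions on hydrogen) in a conductor-like polarizable continuum model of acetonitrile. The blind forecast of 23.0 kcal/mol for the barrier in electronic energy with zero-point energy above the separated molecules at ωB97M-V/def2-TZVP//B3LYP-D3(BJ)/ma-def2-SVP (with p functions on hydrogen) in a conductor-like polarizable continuum model of acetonitrile came out 4.3 kcal/mol too high.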